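The bonds to make and break come straight from `C=C[C:9]([CH:3]=[CH2:8])=[O:4].C1C[CH:1]=[CH:5]O1>>C=C[C:9]1=[CH:3][CH2:8][C@H:5]2OCC[C@H:1]2[O:4]1`: C8-C5 and O4-C1 form, C9-O4, C8-C3 and C5-C1 each drop to a single bond, and C3-C9 rises to a double bond.

As drawn, from left to right, this step is a hetero-Diels-Alder reaction of a heterodiene with an alkene.

On the left stands divinyl ketone, `C=C[C:9](=[O:4])[CH:3]=[CH2:8]`. The working part of it is the run of four atoms from the carbonyl oxygen O4 through the carbonyl carbon C9 and the vinyl carbon C3 to the methylene end C8. C9 also carries the second vinyl group. The partner is 2,3-dihydrofuran, `[CH:1]1=[CH:5]OCC1`, a five-membered ring with one oxygen. Its double bond joins C5 and C1: C5 is bonded to the ring oxygen, C1 to a ring methylene, and each carries one hydrogen. The product, `C=C[C:9]1=[CH:3][CH2:8][C@H:5]2OCC[C@H:1]2[O:4]1`, has a new six-membered ring of O4, C9, C3, C8, C5 and C1, which shares the C5-C1 edge with the five-membered ring. C5 and C1 are now stereocentres, C5 bearing C8 and C1 bearing O4.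

The two barriers told here count from the separated molecules; in this class two molecules meet at the saddle point; all at B3LYP-D3(BJ)/def2-SVP in the gas phase, the geometries and harmonic frequencies too. A barrier with zero-point energy is the electronic barrier plus the change in the energy that vibrations retain at absolute zero. The electronic barrier of this step, 17.0 kcal/mol, becomes 18.6 kcal/mol with zero-point energy: the correction amounts to +1.6 kcal/mol. Counted over 153 of the class's steps, the correction has a median of +1.7 kcal/mol; the middle four fifths reach from +1.4 kcal/mol to +2.0 kcal/mol; the step told here lies inside that range. A margin of 0.3 kcal/mol around the electronic barrier plus 1.7 kcal/mol took in at least four in five of these steps: keep it for a further step. Checked on this step itself: 18.7 kcal/mol from the rule, 18.6 kcal/mol from the calculation, a distance of 0.1 kcal/mol, inside the margin. With the geometries unchanged, a better level, ωB97M-V/def2-TZVP, gives this step an electronic barrier of 24.8 kcal/mol.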